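Start with the groups that flank the turning bond, then take your question: which of these two pays more for the turn?

In `[cH:1]1cc(c[c:2]([Cl:9])[c:3]1-[c:8]1[n:4](c2ccccc2[n:6]1)[CH2:5]c1c([O-])on[n+]1-c1ccc(OC)cc1)Cl`, molecule A, the bond is C8-C3. C8 lies between two nitrogens of a five-membered ring, and that ring is fused to a benzene ring. C3 belongs to a six-membered ring of carbons only.

In `COc1ccc(cc1)-[c:14]1nn(-c2ccccc2)[cH:10][c:16]1-[c:17]1[n:15](c([nH][n:11]1)=S)[CH2:12]C=C`, molecule B, the bond is C17-C16. C17 lies between two nitrogens of a five-membered ring that holds three nitrogens in all, plus a carbon doubly bonded to sulfur. C16 belongs to a second five-membered ring, and that ring holds two nitrogens side by side.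

Each shows a rotation around the bond that joins two aromatic rings, through the flat form.

Both axes therefore start from the same kind of end, a ring carbon set between two nitrogens. The other end is where they part: a six-membered ring in molecule A, a five-membered ring in molecule B.

Both energies and geometries come from a neural network potential, OrbMol v2.

Take molecule A first, and pair the flanking atoms off before you look at any energy. Of the four atoms beside the axis of molecule A, N4 bears a methylene carbon, N6 is bare, C2 bears a chlorine and C1 bears a hydrogen. Going through the plane brings N4 of molecule A past C1 and N6 past C2. Now follow the rings through the turn. The angle between the two ring planes of molecule A goes from about 65° before the turn to 7° in the transition state and to about 70° after the turn. The torsion angle N4-C8-C3-C2 of molecule A measures 172° at the saddle. Read the two edges of the axis one at a time. At the transition state, where N4 of molecule A meets C1, H5···H1 is down to 1.94 Å, and on the edge where N6 of molecule A faces C2, the closest contact at the transition state is N6···Cl9 at 2.86 Å. Then check the frame that carries those edges. The angle N4-C8-C3 of molecule A goes from 122° before the turn to 126° at the saddle point and to 120° after the turn. C8-C3 of molecule A keeps the value 1.48 Å from start to end.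

The potential was fitted to ωB97M-V in def2-TZVPD.

Molecule B gets the same reading, pairs first. Of the four atoms beside the axis of molecule B, N11 is bare, N15 bears a methylene carbon, C10 bears a hydrogen and C14 bears an aryl ring. Going through the plane brings N15 of molecule B past C10 and N11 past C14. Before the turn the twist of one ring against the other of molecule B is about 60°, at the transition state 5°, after the turn about 75°. At the saddle point, where N15 of molecule B meets C10, H12···H10 is down to 2.09 Å.

Now the climb itself.

Counting starts at the first minimum, in gas-phase electronic energy.

The computation gives a 10.9 kcal/mol barrier for molecule A and a saddle point 5.7 kcal/mol above the start for molecule B.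

Each barrier comes from one starting conformer only.

The end of molecule A lies at 0.3 kcal/mol against the start, which counts as level.

One way over the top was located for each molecule, and more may exist.

Counted from the start, the final form of molecule B is 2.5 kcal/mol higher.

The barrier of molecule A is 5.2 kcal/mol higher than that of molecule B.

Before you pin that on the flanking atoms alone, look away from the axis. Molecule A carries a chlorine opposite C3, and its methylene leads to a five-membered ring of two nitrogens and one oxygen, which holds a benzene ring with a methoxy group. Molecule B has a vinyl group on its methylene and a phenyl ring on a ring nitrogen.

These molecules differ in more than the groups next to the axis.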